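`Br[C:9]([CH:1]=[CH2:7])=[CH2:6].C/[N:5]=[CH:4]/C1CC1`

Groups before anything else. C9 carries the group that varies: a bromine in the bromo member, a methyl group in the methyl member. C9 sits inside the diene, between C6 and C1. C6 is a bare methylene end. C7 is the other methylene end, bonded to C1. The partner is the same imine in both: N5 carries a methyl group, and C4 carries a cyclopropyl ring and one hydrogen.

Here is the bromo member as drawn: `Br[C:9]([CH:1]=[CH2:7])=[CH2:6].C/[N:5]=[CH:4]/C1CC1>>C[N:5]1[CH2:7][CH:1]=[C:9](Br)[CH2:6][C@@H:4]1C1CC1`. And the methyl member: `C[C:9]([CH:1]=[CH2:7])=[CH2:6].C/[N:5]=[CH:4]/C1CC1>>C[C:9]1=[CH:1][CH2:7][N:5](C)[C@@H:4](C2CC2)[CH2:6]1`.

I read the new bonds off the products. C6-C4 forms. C7-N5 forms. That makes two new bonds, so a ring of six atoms closes. C4-N5 drops to a single bond, and so do C6-C9 and C1-C7. C9-C1 rises to a double bond. So the varied group stands on an atom that gains no new bond, right next to C6, which gains one.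

What would that group do? The forecaster reasoned that the diene would donate into the empty orbital of the imine. A methyl group on C9 should help that donation, while a bromine should pull electron density away. The forecaster concluded that the methyl member would have the lower barrier, and it guessed a figure for the gap.

Unless something else is named, an energy here is an electronic energy at ωB97M-V/def2-TZVP on geometries from B3LYP-D3(BJ)/def2-SVP in the gas phase and a barrier is counted from the separated molecules. On the direction of the effect, the blind forecast that the methyl member would have the lower barrier does not hold: the barrier in electronic energy above the separated molecules at ωB97M-V/def2-TZVP//B3LYP-D3(BJ)/def2-SVP in the gas phase for the methyl member, 25.9 kcal/mol, is higher than that for the bromo member, 22.4 kcal/mol. The blind forecast of 1.5 kcal/mol for the gap by which the methyl member would lie below the other, both barriers taken in electronic energy above the separated molecules at ωB97M-V/def2-TZVP//B3LYP-D3(BJ)/def2-SVP in the gas phase, came out 5.0 kcal/mol too large. In the calculation, the barrier in electronic energy above the separated molecules at ωB97M-V/def2-TZVP//B3LYP-D3(BJ)/def2-SVP in the gas phase of the methyl member lies 3.5 kcal/mol above that of the bromo member.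

Now I go to the two transition states. Both are exo. I fix one convention before I judge any progress: bond orders are Wiberg bond orders in the IAO basis, at B3LYP-D3(BJ)/def2-SVP.

C6 is the neighbour of C9. I ask about C6-C4 now. C6-C4 at the transition state of the bromo member, 2.70 Å, is longer than that bond at the transition state of the methyl member, 2.59 Å.

I turn to the rest of the two saddle points. The two members are about the same in the C7-N5 distance, the share of its change in bond order that C6-C4 has made and the share of its change in bond order that C7-N5 has made, all at the transition state.

Within each member, which forming bond is in front? C7-N5 is further along than C6-C4 at the transition state of the bromo member. Same question for the other diene. At the transition state of the methyl member, C6-C4 is less advanced than C7-N5.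

Where on the path do the saddle points stand? The transition state is early in both members.

Next I go to the far end of the step, the two closed rings. The reaction energy in electronic energy between the separate, relaxed molecules of the two sides at ωB97M-V/def2-TZVP//B3LYP-D3(BJ)/def2-SVP in the gas phase for the bromo member, -34.5 kcal/mol, is lower than that for the methyl member, -33.1 kcal/mol.

I take one more look at the two barriers. The barrier in electronic energy above the separated molecules at B3LYP-D3(BJ)/def2-SVP in the gas phase for the methyl member, 20.0 kcal/mol, is higher than that for the bromo member, 16.4 kcal/mol.

Does the C6-C4 distance at the transition state go along with the barrier here?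

In this pair the lower barrier in electronic energy above the separated molecules at ωB97M-V/def2-TZVP//B3LYP-D3(BJ)/def2-SVP in the gas phase goes with the longer C6-C4 distance at the transition state.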